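Student: What does a hydroxy group on the migrating carbon do to the barrier of this shift, and what does each saddle point look like?

Begin with what is drawn. The hydroxy member is `C=[C:6](/[CH:2]=[N:8]/C)[CH:4](C)O>>C=[C:6]=[CH:2][N:8](C)[CH:4](C)O`, and the hydrogen member is `C=[C:6](/[CH:2]=[N:8]/C)[CH2:4]C>>C=[C:6]=[CH:2][N:8](C)[CH2:4]C`. In both reactants C4 is a saturated carbon bonded to C6, and C6 carries a terminal methylene group and the imine carbon C2, which is doubly bonded to N8. N8 bears a methyl group. Between reactant and product C4-C6 breaks and C4-N8 forms. In the product C6 is the middle carbon of an allene, and N8 is an amine nitrogen. The reacting atoms C4, C6, C2 and N8 form a ring of four atoms at the transition state. The one change sits directly on C4, the atom that gives up one bond and takes on another. In the hydrogen member C4 carries a methyl group and two hydrogens. In the hydroxy member a hydroxy group stands in place of one of these hydrogens.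

What would one expect from the structures alone? The forecaster pictured a transition state with separated charge, in which C4 would be short of electrons and the fragment from C6 to N8 would take up negative charge. It reasoned that an oxygen lone pair on C4 should feed into the emptying orbital there and stabilise the transition state. The forecaster thought the added substitution on C4 would help in the same direction. It also thought the hydroxy hydrogen could reach toward N8 and offset negative charge there. The forecaster expected the hydroxy member to have the clearly lower barrier, and it guessed a definite size for the gap.

For the energies, the level is B3LYP-D3/TZVP in the gas phase and the energies are given in electronic energy, unless something else is named; a barrier is counted from the reactant as the data set optimised it on its own. The energies are the RGD1 data set's own, at B3LYP-D3/TZVP; the set assigned each saddle point to its reaction with a trained classifier and reports no path followed from any of them at a DFT level; bond orders and charges are ours, at B3LYP-D3(BJ)/def2-SVP on the data set's geometries. On the two barriers: the blind forecast that the hydroxy member would have the lower barrier holds: the barrier in electronic energy at B3LYP-D3/TZVP in the gas phase (above the reactant as the data set optimised it on its own) for the hydrogen member, 98.6 kcal/mol, is higher than that for the hydroxy member, 88.6 kcal/mol. As for the distance between them, the blind forecast of 5.0 kcal/mol for the gap by which the hydroxy member would lie below the other, both barriers taken in electronic energy at B3LYP-D3/TZVP in the gas phase (above the reactant as the data set optimised it on its own), came out 5.0 kcal/mol too small. Stated directly, the barrier in electronic energy at B3LYP-D3/TZVP in the gas phase (above the reactant as the data set optimised it on its own) of the hydroxy member lies 10.0 kcal/mol below that of the hydrogen member.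

Now the two saddle points, one bond at a time. A word on the measure: the bond orders are of Wiberg's kind, in the IAO basis, at B3LYP-D3(BJ)/def2-SVP on the data set's geometries. The hydroxy group sits on C4, and the bond that C4 gives up is a natural place to look. For that bond, the share of its change in bond order that C4-C6 has made at the transition state of the hydrogen member, 62%, is smaller than that at the transition state of the hydroxy member, 68%. Next comes the bond that C4 takes on, where the share of its change in bond order that C4-N8 has made at the transition state of the hydrogen member, 41%, is larger than that at the transition state of the hydroxy member, 28%. Within each member the two bonds can be set side by side: C4-C6 is further along than C4-N8 at the transition state of the hydroxy member, and C4-C6 is further along than C4-N8 at the transition state of the hydrogen member. How evenly do the bonds change? In the calculation the synchronicity at the transition state of the hydroxy member, 0.58, is smaller than that at the transition state of the hydrogen member, 0.80. Averaged over both bonds, the mean share of their change in bond order that the two forming and breaking bonds have made at the transition state of the hydrogen member, 51%, and that at the transition state of the hydroxy member, 48%, are about the same, and the transition state is central in both members. On the product side, the reaction energy in electronic energy at B3LYP-D3/TZVP in the gas phase (between the molecules of the two sides, each as the data set optimised it on its own) for the hydrogen member, 25.4 kcal/mol, is higher than that for the hydroxy member, 19.5 kcal/mol.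

How does the share of C4-N8 go with the barrier in this pair?

In this pair the lower barrier in electronic energy at B3LYP-D3/TZVP in the gas phase goes with the smaller share of its change in bond order that C4-N8 has made at the transition state.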